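`C[C:4](C)=[S+:9][O-:5].Brc1ccc([C:8]#[CH:7])cc1`

Two methyl groups sit on C4 of `C[C:4](C)=[S+:9][O-:5]`, and C4 is double-bonded to S9, which carries O5; the drawing places formal charges of opposite sign on S9 and O5. In `Brc1ccc([C:8]#[CH:7])cc1`, C8 bears a bromophenyl ring and C7 bears hydrogen. The step as drawn is `C[C:4](C)=[S+:9][O-:5].Brc1ccc([C:8]#[CH:7])cc1>>C[C:4]1(C)[S:9][O:5][CH:7]=[C:8]1c1ccc(Br)cc1`. As drawn, from left to right, this step is a 1,3-dipolar cycloaddition of a sulfine (a thiocarbonyl oxide) to an alkyne. C4-C8 and O5-C7 are the two bonds that form, C4-S9 drops to a single bond, and C7-C8 drops from a triple to a double bond. At the transition state the reacting atoms form a ring of five atoms.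

How high is the climb to this saddle point, and can one number describe it? Which kind of energy is being quoted, and from which starting point is it counted? These questions concern one structure, and each answer below belongs to that same saddle point.

Energies are given in electronic energy at ωB97M-V/def2-TZVP//B3LYP-D3(BJ)/def2-SVP in the gas phase, unless something else is named, and a barrier is counted from the separated molecules. On that convention, the calculation gives a 23.6 kcal/mol barrier in electronic energy above the separated molecules at ωB97M-V/def2-TZVP//B3LYP-D3(BJ)/def2-SVP in the gas phase. Zero-point energy is the vibrational energy that a molecule retains even in its lowest vibrational state. Including it gives a 24.6 kcal/mol barrier in electronic energy with zero-point energy above the separated molecules at ωB97M-V/def2-TZVP//B3LYP-D3(BJ)/def2-SVP in the gas phase. For enthalpy, the corresponding figure is a 24.0 kcal/mol barrier in enthalpy above the separated molecules at ωB97M-V/def2-TZVP//B3LYP-D3(BJ)/def2-SVP in the gas phase. Passing to free energy brings a 37.4 kcal/mol barrier in free energy (harmonic, 1 atm) above the separated molecules at ωB97M-V/def2-TZVP//B3LYP-D3(BJ)/def2-SVP in the gas phase. The treatment of low modes enters with a 38.3 kcal/mol barrier in free energy (low modes after Grimme, 1 atm) above the separated molecules at ωB97M-V/def2-TZVP//B3LYP-D3(BJ)/def2-SVP in the gas phase. A change of standard state gives a 35.5 kcal/mol barrier in free energy (harmonic, 1 M) above the separated molecules at ωB97M-V/def2-TZVP//B3LYP-D3(BJ)/def2-SVP in the gas phase. Applied to the Grimme treatment, the same change gives a 36.4 kcal/mol barrier in free energy (low modes after Grimme, 1 M) above the separated molecules at ωB97M-V/def2-TZVP//B3LYP-D3(BJ)/def2-SVP in the gas phase.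

The starting point is a separate matter. Two partners offer two possible zeros: the separated molecules and the complex that they form. Counted from the complex of the two partners the barrier in electronic energy at B3LYP-D3(BJ)/def2-SVP in the gas phase is 8.9 kcal/mol higher than counted from the separated molecules. The depth of the complex is no sharp number here: in a double-zeta basis close partners borrow each other's basis functions, and that lowers both the complex and the transition state by a few kcal/mol against the separated molecules. The calculation places the saddle point at a 30.0 kcal/mol barrier in electronic energy above the complex of the two partners at ωB97M-V/def2-TZVP//B3LYP-D3(BJ)/def2-SVP in the gas phase. The free-energy counterpart is a 32.6 kcal/mol barrier in free energy (harmonic, 1 atm) above the complex of the two partners at ωB97M-V/def2-TZVP//B3LYP-D3(BJ)/def2-SVP in the gas phase.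

The step has a -39.0 kcal/mol reaction energy in electronic energy between the minima at the two ends of the path at ωB97M-V/def2-TZVP//B3LYP-D3(BJ)/def2-SVP in the gas phase. The calculation also yields a -47.3 kcal/mol reaction energy in electronic energy between the minima at the two ends of the path at B3LYP-D3(BJ)/def2-SVP in the gas phase.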